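`C[c:9]1c(=O)o[cH:2][cH:4][cH:5]1.FC(F)(F)[C:8]#[CH:3]>>C[C@:9]12C(=O)O[C@H:2]([CH:4]=[CH:5]1)[C:8](C(F)(F)F)=[CH:3]2`

`C[c:9]1c(=O)o[cH:2][cH:4][cH:5]1.c1csc([C:8]#[CH:3])c1>>C[C@@:9]12C(=O)O[C@@H:2]([CH:4]=[CH:5]1)[C:8](c1cccs1)=[CH:3]2`

The two reactions shown share their class: either one, taken from left to right as drawn, is a Diels-Alder reaction of a 2-pyrone with an alkyne.

One change separates the two drawings: the group on C8 is trifluoromethyl in the trifluoromethyl member and 2-thienyl in the 2-thienyl member. The trifluoromethyl group is attached through its carbon, the 2-thienyl group through the ring carbon next to sulfur. Left-hand side of each reaction: the pyrone, identical in both members, with its methyl group on C9, plus an alkyne whose C3 carries hydrogen and whose C8 carries the group. Right-hand side of each: a single bicyclic molecule.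

For both members, the right-hand side has two new bonds, C9-C3 and C2-C8. No connection between two atoms is gone; what is gone are multiple bonds. C9-C5 and C4-C2 are double on the left-hand side and single on the right-hand side. C3-C8 is triple on the left-hand side and double on the right-hand side. C5-C4 is single on the left-hand side and double on the right-hand side. The carbons C9, C5, C4, C2, C8 and C3 now close a ring, and the carbonyl carbon and ring oxygen of the pyrone bridge C9 and C2.

The group sits directly on a reacting atom on both sides. On the left-hand side, C8 is an alkyne carbon. On the right-hand side, C8 is bonded to C2 and doubly bonded to C3.

Lower means more negative or less positive, and a lower member is named only where the two differ by more than 1.0 kcal/mol; either member's reaction energy is a difference between the separate, relaxed molecules of the two sides: right-hand side less left-hand side; the reaction energies compared are electronic ones, from the single level B3LYP-D3(BJ)/def2-SVP; the structures of reactants and products were optimised once, in the gas phase, and both media use them.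

The trifluoromethyl member's reaction energy in the gas phase amounts to -42.6 kcal/mol, the 2-thienyl member's to -36.0 kcal/mol, so that the trifluoromethyl member lies 6.6 kcal/mol lower.

Taken in a conductor-like polarizable continuum model of acetonitrile, the reaction energy is -41.2 kcal/mol in the trifluoromethyl member's case and -34.7 kcal/mol in the 2-thienyl member's: the trifluoromethyl member is lower in reaction energy by 6.5 kcal/mol.

The 2-thienyl member's reaction energy less the trifluoromethyl member's equals the energy of an exchange on paper, in which the 2-thienyl member's reaction runs forwards and the trifluoromethyl member's backwards.

The shifts from the gas phase to the conductor-like model of acetonitrile are +1.4 kcal/mol (the trifluoromethyl member) and +1.3 kcal/mol (the 2-thienyl member); that takes the difference from +6.6 kcal/mol to +6.5 kcal/mol: a change of 0.1 kcal/mol.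

In this class, where 533 pairs of 315 reactions are counted, a pair's difference changes by a median of 0.5 kcal/mol, against 2.0 kcal/mol for a reaction energy alone, both as sizes; in eight pairs out of ten the change is 0.9 kcal/mol or less; a lower member is named in the gas phase in 414 pairs; in the conductor-like model of acetonitrile that member stays lower in 383, gives way in none, and the call is too close in 31; that count includes this pair.

For a pair of the class that was not counted, take the difference as it stands in the gas phase and use that value in the conductor-like model of acetonitrile: eight pairs out of ten stay within 0.9 kcal/mol; the ranking is kept in 383 of 414 ranked pairs; one reaction energy alone shifts by 2.0 kcal/mol in the median, at least double the 0.5 kcal/mol of a difference; agreement between the two settings is counted; the accuracy of the continuum model is a separate matter.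

This pair's own difference changes by 0.1 kcal/mol between the two settings, within the rule's 0.9 kcal/mol; the ranking is the same both times: the trifluoromethyl member lies lower in the gas phase and in the conductor-like model of acetonitrile.

How often such an estimate holds was counted on some computed cases of the class; for further cases it may hold less often.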